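Read from the structures, the case is `[c:8]1(NCc2nnn(-c3ccccc3)c2)[cH:7]c2c(nc(-c3ccccc3)c(-c3ccccc3)n2)cc1.[CH3:5]>>n1(-c2ccccc2)cc(CN[C:8]2[C@@H:7]([CH3:5])c3c(nc(c(n3)-c3ccccc3)-c3ccccc3)C=C2)nn1`. In the substrate C7 bears a single hydrogen and stands between C8 and a ring-fusion carbon, and C8 bears the amino nitrogen, whose methylene group links it to the triazole ring. The fused ring with two nitrogens carries two phenyl groups. As drawn, the step is an attack of a small carbon radical at a ring carbon of a six-membered aromatic ring. The new bond C7-C5 forms between C7 and the carbon of the methyl radical. C8-C7 becomes a single bond, and the product is drawn with its unpaired electron on C8.

The forecaster reasoned that attack at C7 should cost less than attack on plain benzene, since the ring with the two nitrogens would stay intact. It reasoned that the amino nitrogen on C8 should stabilise the unpaired electron, and that the diazine ring should spread the spin. The forecaster concluded that the barrier should lie below that of benzene. The forecaster expected an exothermic step and an early transition state, so the forming C7-C5 bond should be long there.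

The computed saddle point shows C7-C5 at 2.30 Å at the saddle, set beside C7-C5 of length 1.54 Å at the path's product end. The blind guess of 2.31 Å for C7-C5 in the transition state came out 0.01 Å too long. The adjacent ring bond appears as a C8-C7 distance of 1.37 Å in the path's first minimum, a C8-C7 distance of 1.40 Å in the transition state and a C8-C7 distance of 1.50 Å at the path's product end.

How high is the barrier? Barriers start from the separated molecules, as gas-phase electronic energy. A neural network potential named OrbMol v2 provided both energies and geometries. The calculation arrives at a barrier of 4.1 kcal/mol. The blind guess of 6.5 kcal/mol for the barrier proved 2.4 kcal/mol too high. For the step as a whole, the computed figure is a -31.0 kcal/mol reaction energy between the isolated, relaxed molecules of the two sides. A single starting conformer stands behind the barrier. The potential was fitted to ωB97M-V in def2-TZVPD. A shift fitted to DFT on steps of this kind raised the energy of the separated reactants by four tenths of a kcal/mol.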